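Student: When this allyl vinyl ether rearranges, which of the two sigma bonds moves first, and how high is the hill?

Let us start with what the drawing tells us. The reactant is `Fc1cc(F)cc([C@@H:2]([O:6][CH:9]=[CH2:5])[CH:3]=[CH2:8])c1`. The oxygen O6 sits between two carbon fragments. On one side it carries a vinyl group, made of C9 and the terminal methylene C5. On the other side it is bonded to C2, a stereocentre that bears three things: the oxygen, the difluorophenyl ring, and a second vinyl group made of C3 and the terminal methylene C8. Neither C5 nor C8 carries any substituent other than hydrogen. The product is `Fc1cc(F)cc(/[CH:2]=[CH:3]/[CH2:8][CH2:5][CH:9]=[O:6])c1`.

Comparing the two drawings gives the list of changes. C5-C8 forms. O6-C2 breaks. C9-O6 rises to a double bond, the aldehyde carbonyl, and C2-C3 rises to a double bond next to the ring. C5-C9 drops to a single bond, and C3-C8 drops to a single bond. The reacting atoms form a ring of six atoms at the transition state, and its shape is a chair.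

What would one say from the structures alone? A forecaster who saw no number reasoned that the carbon-oxygen bond is weaker than a carbon-carbon bond. It reasoned that the aryl group on C2 should help that bond to loosen, so the breaking was expected to run ahead of the forming. The forecaster thought that the fluorine atoms would weaken this help slightly and would not change the mechanism. The forecaster pictured a path without an intermediate, with all bonds expected to shift in a single sweep. The transition state should, in the forecaster's view, lie roughly midway along the path. For the height the forecaster reasoned from a parent allyl vinyl ether with an aryl group on the oxygen-bearing carbon.

Now we walk along the computed path. Two conventions come before any number: unless something else is named, an energy here is an electronic energy at B3LYP-D3(BJ)/def2-SVP in the gas phase, and a barrier is counted from the minimum at the reactant end of the path; and the bond orders are of Wiberg's kind, in the IAO basis and the charges are IAO charges.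

Look at the two sigma bonds near the start of the stretch: at 3% of the stretch of the path in which the bonds change the electronic energy at B3LYP-D3(BJ)/def2-SVP in the gas phase is 11.2 kcal/mol above the minimum at the reactant end of the path, with C5-C8 at 2.87 Å (bond order 0.03), O6-C2 at 1.48 Å (0.86).

The next place to look at the same two bonds is the top of the hill: at 41% of that stretch the energy is 23.0 kcal/mol, with C5-C8 at 2.50 Å (bond order 0.24), O6-C2 at 1.94 Å (0.41).

That point is the saddle point itself, and the calculation finds a barrier of 23.0 kcal/mol in electronic energy above the minimum at the reactant end of the path at B3LYP-D3(BJ)/def2-SVP in the gas phase. A single-point energy on the same geometries yields a barrier of 29.3 kcal/mol in electronic energy above the minimum at the reactant end of the path at ωB97M-V/def2-TZVP//B3LYP-D3(BJ)/def2-SVP in the gas phase.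

With this we can go through your questions one by one. On the height, the blind forecast of 26.0 kcal/mol for the barrier in electronic energy above the minimum at the reactant end of the path at B3LYP-D3(BJ)/def2-SVP in the gas phase came out 3.0 kcal/mol too high. As for the sequence of the two sigma bonds, the blind forecast that O6-C2 would change before C5-C8 along the path holds: along the path O6-C2 changes before C5-C8. Where the saddle point stands: the forecast that the transition state would be central holds: judged by how far the bond changes have come, the transition state is central. The forecast that the path would run in one stage holds: along the path the bonds change in one stage.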